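The question is how high the barrier of this step stands at each of five levels of theory, and how far each level shifts it from the level of the geometry.

Start from the bonds, in `CC(C)[C:9]#[N+:1][N-:2]/[C:8](C)=[N:5]/C1CC1>>CC(C)[c:9]1[n:5](C2CC2)[c:8](C)[n:2][n:1]1`: C9-N5 is the one new bond to be made, and the drawing marks none as broken. The reactant is an open chain running C9, N1, N2, C8, N5, with a formal positive charge on N1 and a formal negative charge on N2. C9 carries the isopropyl group and is triply bonded to N1. C8 carries the methyl group and is doubly bonded to N5, and N5 carries the cyclopropyl group. Closing C9-N5 joins the two ends of that chain, so a five-membered ring results. Written with localised bonds, the product shows three further changes: C8-N5 drops to a single bond, N2-C8 rises to a double bond, and C9-N1 drops to a double bond.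

As drawn, from left to right, this step is a ring closure of an N-imidoyl nitrile imine to a 4H-1,2,4-triazole.

The saddle point of this step and the minima on both sides were optimised at B3LYP-D3(BJ)/def2-SVP, in the gas phase. Every other level is a single point on those geometries. Two things are open. How far does each of the other levels shift the barrier, and in which direction? What does the barrier come to at each level?

What follows is electronic energy at B3LYP-D3(BJ)/def2-SVP in the gas phase, with each barrier counted from the reactant at its lowest located minimum, wherever nothing else is named.

The shifts come first, taking one functional after another and, within a functional, one basis set after another. For the opening case, set against B3LYP-D3(BJ)/def2-SVP, B3LYP-D3(BJ)/def2-TZVP//B3LYP-D3(BJ)/def2-SVP moves the barrier, counted from the reactant at its lowest located minimum, by 0.2 kcal/mol: the two values count as about the same; both barriers are in electronic energy in the gas phase. The next case brings a change of functional: set against B3LYP-D3(BJ)/def2-SVP, M06-2X/def2-TZVP//B3LYP-D3(BJ)/def2-SVP raises the barrier, counted from the reactant at its lowest located minimum, by 1.1 kcal/mol; both barriers are in electronic energy in the gas phase. A further functional closes the series, in two basis sets. In the first of these, set against B3LYP-D3(BJ)/def2-SVP, ωB97X-D/def2-SVP//B3LYP-D3(BJ)/def2-SVP moves the barrier, counted from the reactant at its lowest located minimum, by 0.2 kcal/mol: the two values count as about the same; both barriers are in electronic energy in the gas phase. In the second, set against B3LYP-D3(BJ)/def2-SVP, ωB97X-D/def2-TZVP//B3LYP-D3(BJ)/def2-SVP moves the barrier, counted from the reactant at its lowest located minimum, by 0.4 kcal/mol: the two values count as about the same; both barriers are in electronic energy in the gas phase.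

Now the barriers themselves. In the same order of levels, with the saddle point and the minima on both sides kept as optimised at B3LYP-D3(BJ)/def2-SVP, the barrier in electronic energy above the reactant at its lowest located minimum in the gas phase comes to 5.0 kcal/mol at B3LYP-D3(BJ)/def2-SVP, 4.8 kcal/mol at B3LYP-D3(BJ)/def2-TZVP, 6.1 kcal/mol at M06-2X/def2-TZVP, 4.8 kcal/mol at ωB97X-D/def2-SVP and 4.6 kcal/mol at ωB97X-D/def2-TZVP.

One question remains: where does the product lie against the reactant at each of these levels? The level of the geometry comes out with a reaction energy of -53.9 kcal/mol at B3LYP-D3(BJ)/def2-SVP in the gas phase, in electronic energy, between the reactant and the product, each at its lowest located minimum. Next in the series stands a reaction energy of -52.4 kcal/mol at B3LYP-D3(BJ)/def2-TZVP//B3LYP-D3(BJ)/def2-SVP in the gas phase, in electronic energy, between the reactant and the product, each at its lowest located minimum. The change of functional brings a reaction energy of -58.4 kcal/mol at M06-2X/def2-TZVP//B3LYP-D3(BJ)/def2-SVP in the gas phase, in electronic energy, between the reactant and the product, each at its lowest located minimum. The closing pair opens with a reaction energy of -62.3 kcal/mol at ωB97X-D/def2-SVP//B3LYP-D3(BJ)/def2-SVP in the gas phase, in electronic energy, between the reactant and the product, each at its lowest located minimum. The series ends with a reaction energy of -60.7 kcal/mol at ωB97X-D/def2-TZVP//B3LYP-D3(BJ)/def2-SVP in the gas phase, in electronic energy, between the reactant and the product, each at its lowest located minimum.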